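Here is the step in front of me: `C1N(CCOC1)C(/[CH:1]=[CH:4]/c1ccc(c2c1cc(-c1cc(c(cc1)O)O)o2)O)=O.[CH:9]1=[CH:5][CH:6]=[CH:2]C1>>c1c(-c2ccc(c(c2)O)O)oc2c(O)ccc(c21)[C@H:4]1[C@@H:1]([C@@H:2]2[CH:6]=[CH:5][C@H:9]1C2)C(N1CCOCC1)=O`.

The forecaster reasoned that the new bonds C1-C2 and C4-C9 should form in one step. The forecaster was given the structures, the bonds that change, the method and what was asked, but no number. It reasoned that the locked ring of the cyclopentadiene would favour reaction. The forecaster judged that the alkene would be a weak partner. It reasoned that the morpholine amide would be a weak acceptor because the nitrogen lone pair would feed its carbonyl. It expected the hydroxybenzofuran ring at C4 to donate into the alkene and to weaken the polar drive. It expected a cost from lost conjugation between the aryl ring, the alkene and the carbonyl. It expected a further cost from substitution at both alkene ends. It also expected the partners to lose some of their contact with the large flat ring system at the saddle point. The forecaster concluded that each of these points should add to the barrier.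

The forecaster reasoned that the carbonyl would polarise the alkene and make C4 the more electrophilic end. It expected C4-C9 to be the shorter forming bond for that reason. It thought the aryl group would work against this by stabilising developing character at C4 and by hindering approach there. The forecaster concluded that the two lengths should differ only mildly.

Now I read the drawing myself. C1 carries the morpholine amide. C4 carries the benzofuran ring. C9 and C2 are the ring ends of the cyclopentadiene, and a methylene joins them. I commit to the changes. C4-C9 forms. C1-C2 forms. C1-C4 falls to a single bond. C9-C5 and C6-C2 drop to single bonds. C5-C6 rises to a double bond.

The drawing shows a Diels-Alder reaction.

I need an energy next: numbers mean gas-phase electronic energy, measured from the partners' complex.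

Both geometries and energies are those of OrbMol v2 (a neural network potential). The potential was fitted to ωB97M-V with def2-TZVPD. Energies and geometries both include a correction from a small network trained on similar steps at the potential's target DFT level.

For the height of this step, the calculation gives an activation barrier of 20.3 kcal/mol. The blind guess of 24.0 kcal/mol for the barrier lay 3.7 kcal/mol too high. The barrier is counted from a single conformer and arrangement of the partners, and a lower one is not ruled out.

I note the balance of the step as well, an energy change of -18.9 kcal/mol between the path's two minima.

For scale on the new bonds, the calculation shows C4-C9 measuring 1.57 Å in the path's last minimum and a C1-C2 distance of 1.57 Å at the product end of the path.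

One definition comes before I judge any bond: charges and Wiberg bond orders are those of GFN2-xTB.

I start with the forming bonds. The saddle point carries a bond order of 0.34 for C4-C9 at the saddle and a bond order of 0.30 for C1-C2. Then the alkene of the substrate, with a bond order of 1.42 for C1-C4. Then the carbons of the diene, with a bond order of 1.45 for C9-C5, a bond order of 1.40 for C5-C6 and a bond order of 1.47 for C6-C2.

I move to the two partners. The substrate has taken up electron density at the saddle point, and the cyclopentadiene has given up electron density at the transition state.

Now the geometry, one bond at a time. The optimised structure has a C4-C9 length of 2.14 Å at the saddle. The guess of 2.17 Å for C4-C9 turned out 0.03 Å too long.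

I take the other forming bond and commit to its number too. The calculation puts there a C1-C2 distance of 2.25 Å at the transition state. The guess of 2.29 Å for C1-C2 ended up 0.04 Å too long. The carbonyl group on the alkene lies under the diene (endo), and the other approach is not told here.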